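Look first at what hangs on the reacting atoms. In `C[N-:4][N+:5]#[C:2]C(F)(F)F` the carbon end, C2, carries a trifluoromethyl group and the nitrogen end, N4, carries a methyl group, with N5 between them. In the alkene `CO/[CH:8]=[CH:3]/C` one carbon, C8, carries a methoxy group and the other, C3, carries a methyl group. Neither molecule is symmetric, so the two can join in two ways, and both ways close a five-membered ring made of C2, N5, N4 and the two alkene carbons.

On the path named methoxy-bearing carbon at nitrogen, C2-C3 and N4-C8 form: `C[N-:4][N+:5]#[C:2]C(F)(F)F.CO/[CH:8]=[CH:3]/C>>CO[C@@H:8]1[N:4](C)[N:5]=[C:2](C(F)(F)F)[C@H:3]1C`, with the product `CO[C@H:8]1[C@H:3](C)[C:2](C(F)(F)F)=[N:5][N:4]1C`. On the path named methoxy-bearing carbon at carbon, C2-C8 and N4-C3 form: `C[N-:4][N+:5]#[C:2]C(F)(F)F.CO/[CH:8]=[CH:3]/C>>CO[C@@H:8]1[C:2](C(F)(F)F)=[N:5][N:4](C)[C@H:3]1C`, with the product `CO[C@@H:8]1[C:2](C(F)(F)F)=[N:5][N:4](C)[C@H:3]1C`. C3-C8 drops to a single bond and C2-N5 drops from a triple to a double bond on either path. The difference between the two rings can be read straight off the drawings: the methoxy carbon is bonded to N4 in one and to C2 in the other.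

From these groups alone one would expect the trifluoromethyl group to pull electron density away from its molecule and to make C2 the most electron-poor site. The forecaster reasoned that the methoxy oxygen would push electron density onto C3 and that C8 would be the end able to carry positive charge. It expected that C3 would reach toward C2, with N4 closing onto C8. The forecaster argued that the other pairing would leave positive character on C3, where only a methyl group could support it. The forecaster judged that this electronic pairing would decide the matter, and it guessed a size for the gap between the two barriers. The forecaster expected that the methoxy-bearing carbon at nitrogen path would have the lower barrier.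

Unless something else is named, an energy here is an electronic energy at ωB97M-V/def2-TZVP on geometries from B3LYP-D3(BJ)/def2-SVP in the gas phase, and a barrier is counted from the separated molecules. The blind forecast that the methoxy-bearing carbon at nitrogen path would have the lower barrier holds: the barrier in electronic energy above the separated molecules at ωB97M-V/def2-TZVP//B3LYP-D3(BJ)/def2-SVP in the gas phase on the methoxy-bearing carbon at nitrogen path, 6.3 kcal/mol, is lower than that on the methoxy-bearing carbon at carbon path, 8.8 kcal/mol. On the size of the gap, the blind forecast of 4.0 kcal/mol for the gap by which the methoxy-bearing carbon at nitrogen path would lie below the other, both barriers taken in electronic energy above the separated molecules at ωB97M-V/def2-TZVP//B3LYP-D3(BJ)/def2-SVP in the gas phase, came out 1.5 kcal/mol too large, which counts as a hit.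

Set side by side in the calculation, the barrier in electronic energy above the separated molecules at ωB97M-V/def2-TZVP//B3LYP-D3(BJ)/def2-SVP in the gas phase of the methoxy-bearing carbon at carbon path lies 2.5 kcal/mol above that of the methoxy-bearing carbon at nitrogen path. The methoxy-bearing carbon at nitrogen path is favoured over the methoxy-bearing carbon at carbon path, of the paths computed. A second pair of barrier figures comes from the method that made the geometries: the barrier in electronic energy above the separated molecules at B3LYP-D3(BJ)/def2-SVP in the gas phase on the methoxy-bearing carbon at carbon path, 3.6 kcal/mol, is higher than that on the methoxy-bearing carbon at nitrogen path, 0.2 kcal/mol. Turning from the barriers to the finished rings, the reaction energy in electronic energy between the separate, relaxed molecules of the two sides at ωB97M-V/def2-TZVP//B3LYP-D3(BJ)/def2-SVP in the gas phase on the methoxy-bearing carbon at nitrogen path, -75.5 kcal/mol, is lower than that on the methoxy-bearing carbon at carbon path, -70.8 kcal/mol.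

Now the transition states, where on each path the reacting atoms form a ring of five atoms. By bond order is meant the Wiberg bond order in the IAO basis, by charge the IAO charge, at B3LYP-D3(BJ)/def2-SVP. The transition state is early in both paths. How far have the two new bonds come at that point? The mean share of their change in bond order that the two forming bonds have made at the transition state of the methoxy-bearing carbon at nitrogen path, 17%, is smaller than that at the transition state of the methoxy-bearing carbon at carbon path, 23%. The next question is how evenly they have come along. The synchronicity at the transition state of the methoxy-bearing carbon at nitrogen path, 0.58, is smaller than that at the transition state of the methoxy-bearing carbon at carbon path, 0.98. For the two new bonds of the second path, N4-C3 and C2-C8 are about equally far along at the transition state of the methoxy-bearing carbon at carbon path.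

That leaves the nitrogen end of the ring, the atom that carries the methyl group. The charge on N4 at the transition state of the methoxy-bearing carbon at nitrogen path, -0.22 e, is more negative than that at the transition state of the methoxy-bearing carbon at carbon path, -0.16 e. Does the charge on N4 at the transition state go along with the barrier here?

In this pair the lower barrier in electronic energy above the separated molecules at ωB97M-V/def2-TZVP//B3LYP-D3(BJ)/def2-SVP in the gas phase goes with the more negative charge on N4 at the transition state.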